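The bonds to be made and broken are read from the labelled reaction `Cl[C:3](=[CH2:2])[CH:8]=[O:7].CCO[CH:4]=[CH2:9]>>CCO[C@@H:4]1[O:7][CH:8]=[C:3](Cl)[CH2:2][CH2:9]1`. The step drawn here, read from left to right, is a hetero-Diels-Alder reaction of a heterodiene with an alkene. The heterodiene `Cl[C:3](=[CH2:2])[CH:8]=[O:7]` is an unsaturated aldehyde whose reacting chain runs O7, C8, C3, C2: O7 is the aldehyde oxygen, C8 bears one hydrogen, C3 bears the chlorine, and C2 is a methylene end. The alkene `CCO[CH:4]=[CH2:9]` has two reacting carbons: C4 bears the ethoxy group and one hydrogen, and C9 is a methylene end. Two bonds form: C2-C9 joins the two methylene ends, and O7-C4 joins the aldehyde oxygen to the ethoxy-bearing carbon. C8-O7, C2-C3 and C9-C4 each drop to a single bond, and C3-C8 rises to a double bond. The product `CCO[C@H:4]1[CH2:9][CH2:2][C:3](Cl)=[CH:8][O:7]1` has a new six-membered ring containing one oxygen, and C4 is now a stereocentre bearing O7, the ethoxy group, C9 and one hydrogen. The two barriers told here count from the separated molecules; in this class two molecules meet at the saddle point; all at B3LYP-D3(BJ)/def2-SVP in the gas phase, the geometries and harmonic frequencies too. To the electronic barrier is added the change in zero-point energy, the energy that a molecule's vibrations keep even at absolute zero. This step's barrier is 8.9 kcal/mol in electronic energy and 10.7 kcal/mol with zero-point energy: a correction of +1.8 kcal/mol. 153 of this class's steps give a median correction of +1.7 kcal/mol; their middle four fifths span +1.4 kcal/mol to +2.0 kcal/mol; the step told here lies inside that range. With 1.7 kcal/mol added, the electronic barrier met the barrier with zero-point energy within 0.3 kcal/mol in at least four of five counted steps; the same serves for a further step of the class. The rule's answer for this step is 10.6 kcal/mol, the calculated barrier 10.7 kcal/mol; they part by 0.1 kcal/mol: inside the margin.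

How often such an estimate holds was counted on some computed cases of the class; for further cases it may hold less often.

With the geometries unchanged, a better level, ωB97M-V/def2-TZVP, gives this step an electronic barrier of 16.5 kcal/mol.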